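Look at the ring first, class. The reactant `O=[C:5]1C[C:9](O)=[C:8](O)[C:7]1=[O:2]` is a five-membered carbon ring. C5 is a carbonyl carbon. On one side it is joined to a methylene group, on the other to C7, which carries the carbonyl oxygen O2. C7 is joined to C8, C8 is doubly bonded to C9, and both C8 and C9 bear a hydroxyl group. The methylene group links C9 back to C5.

What has to happen to reach `O=[C:5]1C[C:9]1(O)[C:8](O)=[C:7]=[O:2]`? C9-C5 forms and C7-C5 breaks. A three-membered ring made of C5, the methylene carbon and C9 is the result. As drawn, C8-C9 drops to a single bond and C8-C7 rises to a double bond. C7 ends up outside the ring, doubly bonded on both sides. At the transition state the reacting atoms form a ring of four atoms.

What would you expect with only the drawings in hand? The forecaster pictured C5 migrating through a single bridged transition state, so the path should run in one continuous ascent. It reasoned that the product would lie well above the reactant, because a relaxed conjugated ring is exchanged for a small ring carrying a carbonyl group plus a cumulated unit. The forecaster concluded that the transition state should therefore look like the product. The forecaster argued that closing the small ring would demand a large angular distortion reached only at the end of the motion, so that the rupture of C7-C5 should run ahead of the closing of C9-C5. The forecaster thought that the hydroxyl groups would help somewhat, and it expected a barrier above ordinary pericyclic ones.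

Now walk the path from the reactant end. Two conventions are needed: what follows is electronic energy at B3LYP-D3(BJ)/def2-SVP in the gas phase wherever nothing else is named, with each barrier counted from the minimum at the reactant end of the path, and by bond order is meant the Wiberg bond order in the IAO basis.

Where do C5 and its two partners stand near the start of the stretch? In the calculation, at 4% of the stretch of the path in which the bonds change the electronic energy at B3LYP-D3(BJ)/def2-SVP in the gas phase is 42.0 kcal/mol above the minimum at the reactant end of the path, with C9-C5 at 2.12 Å (bond order 0.08), C7-C5 at 1.60 Å (0.87).

Next, keep your eye on the same two distances and look near the middle of the stretch. There, at 51% of that stretch the energy is 81.0 kcal/mol, with C9-C5 at 1.85 Å (bond order 0.35), C7-C5 at 2.02 Å (0.45).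

Where is each bond at its own midpoint? For the new bond, C9-C5 is half changed at 59% of the stretch of the path in which the bonds change, and for the old one, C7-C5 is half changed at 50% of that stretch. Turning to the sequence: the blind forecast that C7-C5 would change before C9-C5 along the path has the numbers leaning its way: they put C7-C5 ahead, though not by enough on every measure for a firm call.

And where is the top? The computed path says that the transition state lies at 65% of the stretch of the path in which the bonds change. The blind forecast that the transition state would be late holds: judged by how far the bond changes have come, the transition state is late.

Is there any resting place on the way? On the shape of the path, the forecast that the path would run in one stage holds: the path runs in one stage.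

How high is the top? The path itself has a barrier in electronic energy above the minimum at the reactant end of the path at B3LYP-D3(BJ)/def2-SVP in the gas phase that comes to 85.0 kcal/mol. A single-point energy on the same geometries yields a barrier in electronic energy above the minimum at the reactant end of the path at ωB97M-V/def2-TZVP//B3LYP-D3(BJ)/def2-SVP in the gas phase that comes to 86.5 kcal/mol. As to the height, the blind forecast of 55.0 kcal/mol for the barrier in electronic energy above the minimum at the reactant end of the path at B3LYP-D3(BJ)/def2-SVP in the gas phase lies 30.0 kcal/mol under the calculated value.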